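The bonds at issue in `O=[C:9]=[N:8][CH3:6]>>O=[CH:9][N:8]=[CH2:6]` are C9-H6, which has to be made, and C6-H6, which has to be broken. Steps of two public data sets, computed anew, with the same pattern of forming, breaking and order-changing bonds between the same elements make up its class. The reactant, `[CH3:6][N:8]=[C:9]=O`, is methyl isocyanate, a single neutral molecule with no ring and no formal charge. Its chain runs from the methyl carbon C6 through N8 to C9, and C9 ends in an oxygen atom that carries no label. C6 bears three hydrogens, H6 among them, and is joined to N8 by a single bond. N8 bears no hydrogen and has C6 and C9 as its neighbours. C9 bears no hydrogen either; it is doubly bonded to N8 on the one side and to the oxygen on the other. C6 and C9 are not bonded to each other. H6 has to pass from one to the other across N8. No partner takes part: the step is a shift of H6 within the one molecule. C6-N8 rises to a double bond and N8-C9 drops to a single bond, while the bond from C9 to the oxygen stays double as drawn. At the saddle point the reacting atoms C6, N8, C9 and H6 form a ring of four atoms. The product, `[CH2:6]=[N:8][CH:9]=O`, has the same atoms in a new arrangement: C9 now bears the former H6 as a formyl carbon, and C6 is a methylene end doubly bonded to N8. The geometries come from B3LYP-D3(BJ)/def2-SVP; the barriers, electronic energies in the gas phase, count from the minimum at the reactant end of the path. This step's barrier is 92.6 kcal/mol at M06-2X/def2-TZVP and 89.4 kcal/mol at ωB97M-V/def2-TZVP: it moves by -3.2 kcal/mol. Of its class 44 steps are computed alike: for them that move has a median of -1.3 kcal/mol, and eight of ten lie between -2.4 kcal/mol and 0.0 kcal/mol: this step lies under the lower end of that span. What to allow for on a next step of this class computed alike: 1.3 kcal/mol around the barrier at M06-2X/def2-TZVP with the class's median added, as in eight of ten or more of these steps. This step's own sum, 91.3 kcal/mol, misses its barrier at ωB97M-V/def2-TZVP by 1.9 kcal/mol: more than the allowance; without the median added the miss is 3.2 kcal/mol; this step is one of the 44 steps counted.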